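Start with the ring of six atoms in which the bonds change, and read it off the reaction as drawn: `CO[B:6](OC)[CH2:3][C:8]#[C:2]C(F)(F)F.FC(F)[CH:1]=[O:7]>>CO[B:6](OC)[O:7][C@H:1](C(F)F)[C:2](C(F)(F)F)=[C:8]=[CH2:3]`. Walk round it with me: C1, O7, B6, C3, C8, C2, and back to C1. What sits on it? B6 carries two methoxy groups and holds the methylene carbon C3; C3 is joined to C8, and C8 is tied by a triple bond to C2, which bears the trifluoromethyl group. On the other molecule, C1 is the aldehyde carbon, double-bonded to O7 and carrying the difluoromethyl group. The step drawn here, read from left to right, is a propargylboration of an aldehyde, in which the far end of the triple bond takes the carbonyl carbon over a ring of six.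

What must change? C2-C1 forms, B6-O7 forms, and C3-B6 breaks. Along the ring, C8-C3 rises to a double bond, O7-C1 drops to a single bond, and the triple bond C2-C8 becomes a double bond. So boron ends on oxygen, and C8 carries double bonds to both C2 and C3.

Now your question for today: how high is the pass between these two ends? Is that one number or several? And what kind of energy, counted from where? One convention comes ahead of any figure: what follows is electronic energy at ωB97M-V/def2-TZVP on geometries from B3LYP-D3(BJ)/def2-SVP in the gas phase, with each barrier counted from the separated molecules, wherever nothing else is named. For this ring of six, the calculation gives a barrier that comes to 7.9 kcal/mol above the separated molecules, in electronic energy at ωB97M-V/def2-TZVP//B3LYP-D3(BJ)/def2-SVP in the gas phase.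

What becomes of that figure when you keep every structure and change only the level of theory? The barrier in electronic energy above the separated molecules in the gas phase, always with the saddle point and the minima on both sides as optimised at B3LYP-D3(BJ)/def2-SVP, comes to 2.1 kcal/mol at B3LYP-D3(BJ)/def2-SVP, 5.6 kcal/mol at PBE0-D3(BJ)/def2-TZVP, 11.5 kcal/mol at ωB97X-D/def2-TZVP and 7.9 kcal/mol at ωB97M-V/def2-TZVP. Now take the level that supplied the geometries as your yardstick. Set against B3LYP-D3(BJ)/def2-SVP, PBE0-D3(BJ)/def2-TZVP//B3LYP-D3(BJ)/def2-SVP raises the barrier, counted from the separated molecules, by 3.5 kcal/mol; both barriers are in electronic energy in the gas phase. On the same yardstick, set against B3LYP-D3(BJ)/def2-SVP, ωB97X-D/def2-TZVP//B3LYP-D3(BJ)/def2-SVP raises the barrier, counted from the separated molecules, by 9.4 kcal/mol; both barriers are in electronic energy in the gas phase.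

And what about a medium around the molecules? Two solvents come in here, each in two continuum models. Take the first solvent: the barrier, counted from the separated molecules, rises by 1.9 kcal/mol on the way from the gas phase into a conductor-like polarizable continuum model of acetonitrile, at B3LYP-D3(BJ)/def2-SVP, in electronic energy. In its second model, the barrier, counted from the separated molecules, rises by 2.0 kcal/mol on the way from the gas phase into the SMD (solvation model based on density) continuum model of acetonitrile, at B3LYP-D3(BJ)/def2-SVP, in electronic energy. Then comes the other solvent: the barrier, counted from the separated molecules, rises by 1.1 kcal/mol on the way from the gas phase into a conductor-like polarizable continuum model of toluene, at B3LYP-D3(BJ)/def2-SVP, in electronic energy. In its second model, the barrier, counted from the separated molecules, rises by 1.6 kcal/mol on the way from the gas phase into the SMD (solvation model based on density) continuum model of toluene, at B3LYP-D3(BJ)/def2-SVP, in electronic energy.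

Where does the step lead? The step has a reaction energy of -44.3 kcal/mol between the minima at the two ends of the path, in electronic energy at ωB97M-V/def2-TZVP//B3LYP-D3(BJ)/def2-SVP in the gas phase. It has a reaction energy of -45.6 kcal/mol between the minima at the two ends of the path, in electronic energy at B3LYP-D3(BJ)/def2-SVP in the gas phase.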